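Note to self: one saddle point, several numbers that all get called the barrier. Start from the drawing: `C1COC(/[CH:8]=[CH:3]\[CH2:5][N:2]=[N+:9]=[N-:7])O1>>C1COC([C@@H:8]([N:7]=[N+:9]=[N-:2])[CH:3]=[CH2:5])O1`.

On the left, C8 carries the ring with two oxygens and is double-bonded to C3. C3 is joined to the methylene carbon C5. C5 holds the azide chain through N2, N9 sits in the middle of that chain with the formal positive charge, and N7 is the terminal nitrogen with the formal negative charge. The ring has five members, three carbons and two oxygens, and both oxygens are attached to the same ring carbon. On the right, the chain hangs from C8 through N7, and N2 is now the terminal nitrogen. C5 has become the methylene end of a vinyl group on C8. So N7-C8 forms and N2-C5 breaks. C3-C8 drops to a single bond and C5-C3 rises to a double bond. The ring keeps all its bonds, and C8 is a stereocentre in the product as drawn.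

As drawn, from left to right, this step is a [3,3]-sigmatropic shift of an allylic azide (Winstein rearrangement).

How high is the saddle point between these two minima? Is that height one number or several when the same structures go to other levels? And where does the step end, relative to where it started?

A height needs a convention before it means anything. The setting, unless another is named: electronic energy, ωB97M-V/def2-TZVP//B3LYP-D3(BJ)/def2-SVP, the gas phase; a barrier is measured from the reactant at its lowest located minimum. For this saddle point the calculation finds a 27.3 kcal/mol barrier at ωB97M-V/def2-TZVP//B3LYP-D3(BJ)/def2-SVP in the gas phase, in electronic energy, above the reactant at its lowest located minimum.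

Now hold the structures still and change only the method used for the energy. One set of structures, the saddle point and the minima on both sides as optimised at B3LYP-D3(BJ)/def2-SVP, gives a barrier in electronic energy above the reactant at its lowest located minimum in the gas phase of 25.5 kcal/mol at B3LYP-D3(BJ)/def2-SVP, 24.9 kcal/mol at B3LYP/6-31G(d), 23.0 kcal/mol at B3LYP-D3(BJ)/6-31G(d), 23.8 kcal/mol at B3LYP-D3(BJ)/def2-TZVP and 27.3 kcal/mol at ωB97M-V/def2-TZVP.

For the shifts, the reference is the level that the geometry came from. In electronic energy in the gas phase, the change from B3LYP-D3(BJ)/def2-SVP to B3LYP/6-31G(d)//B3LYP-D3(BJ)/def2-SVP moves the barrier, counted from the reactant at its lowest located minimum, by 0.6 kcal/mol, which counts as about the same. Next, in electronic energy in the gas phase, the change from B3LYP-D3(BJ)/def2-SVP to B3LYP-D3(BJ)/6-31G(d)//B3LYP-D3(BJ)/def2-SVP lowers the barrier, counted from the reactant at its lowest located minimum, by 2.5 kcal/mol. The remaining comparison is the one with the triple-zeta basis: in electronic energy in the gas phase, the change from B3LYP-D3(BJ)/def2-SVP to B3LYP-D3(BJ)/def2-TZVP//B3LYP-D3(BJ)/def2-SVP lowers the barrier, counted from the reactant at its lowest located minimum, by 1.7 kcal/mol.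

That leaves the far side of the path, with C8 holding the chain. The step ends with a reaction energy of -0.4 kcal/mol at B3LYP-D3(BJ)/def2-SVP in the gas phase, in electronic energy, between the minima at the two ends of the path. It also carries a reaction energy of -1.6 kcal/mol at ωB97M-V/def2-TZVP//B3LYP-D3(BJ)/def2-SVP in the gas phase, in electronic energy, between the minima at the two ends of the path.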